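Notes to self: one saddle point, three levels. The step: `C/[CH:6]=[CH:1]/[CH2:8][O:3]/[CH:7]=[CH:2]\c1ccc(C(F)(F)F)cc1>>C[C@H:6]([CH:1]=[CH2:8])[C@@H:2](c1ccc(C(F)(F)F)cc1)[CH:7]=[O:3]`. Start with what sits on the reacting atoms. C6 carries the methyl group and is double-bonded to C1. C1 is joined to the methylene carbon C8, and C8 to the ether oxygen O3. On the other side of O3 stands C7, double-bonded to C2, and C2 carries the phenyl ring with the trifluoromethyl group para to it. So the two carbons that must join each bear one substituent: methyl on C6, the aryl ring on C2.

The step drawn here, read from left to right, is a Claisen-type [3,3]-sigmatropic rearrangement of an allyl vinyl or allyl aryl ether, sulfide or amine.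

Reading the two sides against each other: C2-C6 forms and O3-C8 breaks. C7-O3 rises to a double bond, giving the aldehyde group of the product. C8-C1 rises to a double bond, giving a terminal vinyl group. C2-C7 drops to a single bond, and so does C1-C6. As drawn, C2 and C6 are both stereocentres in the product. At the saddle point the six reacting atoms form a ring, a chair.

The saddle point and the minima on both sides were optimised at B3LYP-D3(BJ)/def2-SVP. The other two levels, ωB97M-V/def2-TZVP and ωB97X-D/def2-TZVP, are single points on those geometries. How high is the barrier at the level that found the geometry? What do the two single-point levels give for this saddle point? And how far does each number lie from the geometry's own?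

For the record, energies are given in electronic energy at B3LYP-D3(BJ)/def2-SVP in the gas phase and a barrier is counted from the reactant at its lowest located minimum, unless something else is named. The level that found the geometry has a barrier of 23.6 kcal/mol in electronic energy above the reactant at its lowest located minimum at B3LYP-D3(BJ)/def2-SVP in the gas phase. Single-point energies on the saddle point and its minima give a barrier of 30.2 kcal/mol in electronic energy above the reactant at its lowest located minimum at ωB97M-V/def2-TZVP//B3LYP-D3(BJ)/def2-SVP in the gas phase. The remaining single-point level has a barrier of 30.2 kcal/mol in electronic energy above the reactant at its lowest located minimum at ωB97X-D/def2-TZVP//B3LYP-D3(BJ)/def2-SVP in the gas phase.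

Now the reaction energies: what separates reactant from product at each level? The geometry's own level has a reaction energy that comes to -9.1 kcal/mol in electronic energy between the reactant and the product, each at its lowest located minimum at B3LYP-D3(BJ)/def2-SVP in the gas phase. The first single-point level gives a reaction energy that comes to -12.9 kcal/mol in electronic energy between the reactant and the product, each at its lowest located minimum at ωB97M-V/def2-TZVP//B3LYP-D3(BJ)/def2-SVP in the gas phase. For the second there is a reaction energy that comes to -12.2 kcal/mol in electronic energy between the reactant and the product, each at its lowest located minimum at ωB97X-D/def2-TZVP//B3LYP-D3(BJ)/def2-SVP in the gas phase.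

Back to the barrier, for the shifts against the geometry's own level, taken in the same order as before. Set against B3LYP-D3(BJ)/def2-SVP, ωB97M-V/def2-TZVP//B3LYP-D3(BJ)/def2-SVP raises the barrier, counted from the reactant at its lowest located minimum, by 6.6 kcal/mol; both barriers are in electronic energy in the gas phase. Same reckoning for the remaining level: set against B3LYP-D3(BJ)/def2-SVP, ωB97X-D/def2-TZVP//B3LYP-D3(BJ)/def2-SVP raises the barrier, counted from the reactant at its lowest located minimum, by 6.6 kcal/mol; both barriers are in electronic energy in the gas phase.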